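`[BH3-:1][NH3+:9].C/[N:6]=[CH:4]/c1ccncc1>>[BH2:1][NH2:9].C[NH:6][CH2:4]c1ccncc1`

`[BH3-:1][NH3+:9].C/[CH:4]=[N:6]/C>>[BH2:1][NH2:9].C[CH2:4][NH:6]C`

Taken from left to right as drawn, the one reaction is a transfer of two hydrogens from an amine borane to an imine and so is the other.

Same in the 4-pyridyl member and the methyl member: the left-hand side holds one amine borane, B1 bonded to N9, with H1 on B1 and H9 on N9, plus one imine, C4 double-bonded to N6, with a methyl group on N6 and one hydrogen on C4. The right-hand side also holds two molecules: one built from B1 and N9, with two hydrogens on each, and one secondary amine. Bonds to remember as new on the right: H9-N6 and H1-C4, so two bonds form. Gone from the left: H9-N9 and B1-H1, so two bonds break. C4-N6 drops to a single bond. The one changed group sits on C4: a 4-pyridyl ring in the 4-pyridyl member, a methyl group in the methyl member. C4 is an atom whose bonds change, so on each side the group stands directly on a reacting atom: the imine carbon on the left, the amine carbon carrying the former H1 on the right. In the 4-pyridyl ring, the ring nitrogen sits opposite the ring carbon bonded to C4.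

Reactants and products keep their gas-phase structures, and the solvent model is applied to these in a single-point calculation; the reaction energies compared are electronic ones, from the single level B3LYP-D3(BJ)/def2-SVP; which member has the lower, that is the more negative, reaction energy is said only for differences above 1.0 kcal/mol; either member's reaction energy is a difference between the separate, relaxed molecules of the two sides: right-hand side less left-hand side.

In the gas phase the reaction energy of the 4-pyridyl member is -24.8 kcal/mol and that of the methyl member -26.5 kcal/mol, so that the methyl member lies 1.7 kcal/mol lower.

In a conductor-like polarizable continuum model of toluene the 4-pyridyl member shows a reaction energy of -18.9 kcal/mol, the methyl member one of -20.1 kcal/mol, so that the methyl member lies 1.2 kcal/mol lower.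

Subtracting the 4-pyridyl member's reaction energy from the methyl member's gives the energy of a formal exchange: the methyl member's reaction forwards, the 4-pyridyl member's backwards.

The 4-pyridyl member's reaction energy shifts by +5.9 kcal/mol between the gas phase and the conductor-like model of toluene; the methyl member's shifts by +6.4 kcal/mol; the difference was -1.7 kcal/mol and becomes -1.2 kcal/mol: a change of 0.5 kcal/mol.

The count for this class covers 151 pairs built from 125 reactions: a reaction energy shifts by 6.0 kcal/mol in the median, a difference by 0.3 kcal/mol (sizes only); eight in ten differences change by 0.6 kcal/mol at most; a lower member can be named in the gas phase in 95 pairs: in the conductor-like model of toluene the same member is lower in 93, the other in none, and the call is too close in 2; that count includes this pair.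

Looking ahead to the next pair of this class, the difference in the gas phase is kept as the estimate in the conductor-like model of toluene, with 0.6 kcal/mol either way covering eight cases out of ten; in 93 of the 95 ranked pairs the lower member stays the same; the 0.3 kcal/mol of a difference compares with 6.0 kcal/mol for a reaction energy on its own: at least double; what is measured is the change of medium, not the error of the continuum model.

In this pair the difference changes by 0.5 kcal/mol, within the rule's 0.6 kcal/mol; in the gas phase as in the conductor-like model of toluene, the lower reaction energy belongs to the methyl member.

How often such an estimate holds was counted on some computed cases of the class; for further cases it may hold less often.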